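Let us put the step on the board, `O=[N+]([O-])c1ccc(-c2ccc[c:9]([N+:1]#[C-:3])c2)cc1>>O=[N+]([O-])c1ccc(-c2ccc[c:9]([C:3]#[N:1])c2)cc1`, and name the two bonds at stake: C9-C3 forms and C9-N1 breaks. C9 is a carbon of a six-membered ring, and the second six-membered ring, the one with the nitro group, is attached meta to it, with one ring atom in between. On the left, C9 carries N1, N1 carries a formal plus charge, and C3 stands at the end with a formal minus charge. On the right, C9 carries C3 and N1 stands at the end, with neither atom charged. N1 and C3 have a triple bond between them on both sides of the drawing. What changes is which of the two atoms is attached to the ring. The step drawn here, read from left to right, is a rearrangement of an isocyanide to a nitrile.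

We take the saddle point and the minima on both sides as optimised at B3LYP-D3(BJ)/def2-SVP. On those same geometries we then have single points at two further levels, B3LYP-D3(BJ)/def2-TZVP and ωB97M-V/def2-TZVP. That leaves us two open questions on the board. How high is this saddle point above the left side of the drawing? And how much does that number differ from one level to the next?

We need a convention for the energies here: barriers are counted from the reactant at its lowest located minimum; unless something else is named they are given in electronic energy, in the gas phase, at B3LYP-D3(BJ)/def2-SVP.

We start with the shifts and keep the order of the names, with the change of basis set on its own. There, going from B3LYP-D3(BJ)/def2-SVP to B3LYP-D3(BJ)/def2-TZVP//B3LYP-D3(BJ)/def2-SVP, in electronic energy in the gas phase, lowers the barrier, counted from the reactant at its lowest located minimum, by 2.8 kcal/mol. The remaining level has a different functional as well as the larger basis set, and for that one, going from B3LYP-D3(BJ)/def2-SVP to ωB97M-V/def2-TZVP//B3LYP-D3(BJ)/def2-SVP, in electronic energy in the gas phase, lowers the barrier, counted from the reactant at its lowest located minimum, by 5.1 kcal/mol.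

Now we write the barriers themselves on the board, in the same order: on the geometries optimised at B3LYP-D3(BJ)/def2-SVP, the saddle point's and those of the minima on both sides, the barrier in electronic energy above the reactant at its lowest located minimum in the gas phase comes to 42.2 kcal/mol at B3LYP-D3(BJ)/def2-SVP, 39.4 kcal/mol at B3LYP-D3(BJ)/def2-TZVP and 37.1 kcal/mol at ωB97M-V/def2-TZVP.

One more line for the whole step, from the left side of the drawing to the right. The calculation has a reaction energy of -19.1 kcal/mol in electronic energy between the separate, relaxed molecules of the two sides at B3LYP-D3(BJ)/def2-SVP in the gas phase. The next entry on the board is a reaction energy of -20.7 kcal/mol in electronic energy between the separate, relaxed molecules of the two sides at B3LYP-D3(BJ)/def2-TZVP//B3LYP-D3(BJ)/def2-SVP in the gas phase. The final entry is a reaction energy of -19.5 kcal/mol in electronic energy between the separate, relaxed molecules of the two sides at ωB97M-V/def2-TZVP//B3LYP-D3(BJ)/def2-SVP in the gas phase.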